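The reactant is a five-membered ring of two carbons and three oxygens in a row; one ring carbon carries a methoxy group and a methyl group, the other is a methylene. The reaction as drawn is `CO[C@@:2]1(C)[O:9][O:3][O:8][CH2:5]1>>[O:8]=[CH2:5].CO/[C:2](C)=[O+:9]/[O-:3]`. Two ring bonds break, C2-C5 and O3-O8, and the ring comes apart into formaldehyde and a carbonyl oxide that keeps the methoxy and methyl groups.

Formaldehyde and the carbonyl oxide are two molecules, and at the product end of the path the product molecules lie side by side in one complex.

Bond by bond, the Wiberg order (IAO basis, at B3LYP-D3(BJ)/def2-SVP) at the reactant end of the path, then at the transition state, then at the product end: C2-C5 0.93, 0.53, 0.00; O3-O8 0.98, 0.39, 0.08; C2-O9 0.90, 1.06, 1.39; O8-C5 0.97, 1.44, 1.77.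

O3-O8 is the oxygen-oxygen bond on the methylene side of the ring, and C2-C5 is the ring's only carbon-carbon bond. In the calculation, at the transition state O3-O8, which breaks, has gone through 65% of its change in bond order, the most among the bonds that form or break, and C2-C5, which breaks, through 43%, the least.

Over the bonds that form or break (C2-C5 and O3-O8), and not over those that only change their order, the synchronicity at the transition state comes to 0.80; at 1 all of them would have gone through the same share of their change in bond order.

C2-C5 makes up 72% of the stretching of the two breaking bonds in the transition state's imaginary mode (435i cm-1): the largest share.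

The IAO charges on the labelled atoms, at B3LYP-D3(BJ)/def2-SVP, in e, again at the reactant end of the path, the transition state and the product end: C2 0.39, 0.42, 0.54; O9 -0.23, -0.06, -0.07; O3 -0.05, -0.22, -0.45; O8 -0.20, -0.33, -0.48; C5 -0.07, -0.02, 0.15.

O3 is the middle oxygen of the three-oxygen chain and ends as the terminal oxygen of the carbonyl oxide, where the drawing gives it a formal negative charge. For this atom, the largest shift toward negative charge among the labelled atoms on the way to the transition state is O3's: 0.17 e.

O9 is the ring oxygen bonded to the carbon that bears the methoxy and methyl groups, and the drawing of the carbonyl oxide gives it a formal positive charge. O9 sits next to both O3-O8 and C2-C5, joined to one end of each. By the computed charges, the largest shift toward positive charge among the labelled atoms on the way to the transition state is O9's: 0.17 e.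

For the opening of the trioxygen ring the calculation gives a 25.5 kcal/mol barrier in electronic energy above the reactant at its lowest located minimum at ωB97M-V/def2-TZVP//B3LYP-D3(BJ)/def2-SVP in the gas phase. ωB97M-V/def2-TZVP puts the barriers of this class too high, and here B3LYP-D3(BJ)/def2-SVP happens to be the better guide: in the gas phase it gives this step an electronic barrier of 14.9 kcal/mol above the reactant at its lowest located minimum.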